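Student: How high is the barrier of this step, and how far does that number differ from one level of theory to another?

Tutor: Start with the bonds in `N#CC[C:4]#[N+:3][S-:5].C[C:2](C)=[N:8]C(F)(F)F>>C[C:2]1(C)[C:4](CC#N)=[N:3][S:5][N:8]1C(F)(F)F`. Two bonds form, C4-C2 and S5-N8. C2-N8 drops to a single bond, and C4-N3 is drawn triple on the left and double on the right. Nothing is drawn as breaking outright: every pair of atoms bonded on the left stays bonded on the right. The product ring holds C2, C4, N3, S5 and N8, a ring of five. C2 carries its two methyl groups into that ring, N8 keeps the trifluoromethyl group, and C4 keeps the methylene that bears the cyano group. On the left, N3 has a formal positive charge and S5 a formal negative one; on the right, both charges are gone.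

The step drawn here, read from left to right, is a 1,3-dipolar cycloaddition of a nitrile sulfide to an imine. This way round is computed here as a rival to the other one; whether partners of these two kinds take it in an experiment is not said here.

The saddle point of this step and the minima on both sides were optimised at B3LYP-D3(BJ)/def2-SVP; every other level is a single point on those geometries. What does going from that level to each of the others do to the barrier? And what height does each level then give? The level is B3LYP-D3(BJ)/def2-SVP in the gas phase and the energies are given in electronic energy, unless something else is named; a barrier is counted from the separated molecules.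

Take the shifts in turn. Set against B3LYP-D3(BJ)/def2-SVP, B3LYP/6-31G(d)//B3LYP-D3(BJ)/def2-SVP raises the barrier, counted from the separated molecules, by 11.9 kcal/mol, both in electronic energy in the gas phase. The next level keeps the geometry's functional and has a different basis set, and set against B3LYP-D3(BJ)/def2-SVP, B3LYP-D3(BJ)/def2-TZVP//B3LYP-D3(BJ)/def2-SVP raises the barrier, counted from the separated molecules, by 4.1 kcal/mol, both in electronic energy in the gas phase. The third level has another functional on that same basis set, and set against B3LYP-D3(BJ)/def2-SVP, ωB97X-D/def2-TZVP//B3LYP-D3(BJ)/def2-SVP raises the barrier, counted from the separated molecules, by 8.6 kcal/mol, both in electronic energy in the gas phase.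

Now the barriers themselves, in the same order of levels, with the geometry's own level at the head. For that level, the calculation has an 8.7 kcal/mol barrier in electronic energy above the separated molecules at B3LYP-D3(BJ)/def2-SVP in the gas phase. Of the single points, the first carries a 20.6 kcal/mol barrier in electronic energy above the separated molecules at B3LYP/6-31G(d)//B3LYP-D3(BJ)/def2-SVP in the gas phase. Next in line is a 12.8 kcal/mol barrier in electronic energy above the separated molecules at B3LYP-D3(BJ)/def2-TZVP//B3LYP-D3(BJ)/def2-SVP in the gas phase. The last of the three is a 17.3 kcal/mol barrier in electronic energy above the separated molecules at ωB97X-D/def2-TZVP//B3LYP-D3(BJ)/def2-SVP in the gas phase.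

There remain the two ends of the step, the separated molecules on the left against the ring on the right, taken level by level. The step shows a reaction energy in electronic energy between the separate, relaxed molecules of the two sides at B3LYP-D3(BJ)/def2-SVP in the gas phase that comes to -31.0 kcal/mol. Next stands a reaction energy in electronic energy between the separate, relaxed molecules of the two sides at B3LYP/6-31G(d)//B3LYP-D3(BJ)/def2-SVP in the gas phase that comes to -19.1 kcal/mol. Then comes a reaction energy in electronic energy between the separate, relaxed molecules of the two sides at B3LYP-D3(BJ)/def2-TZVP//B3LYP-D3(BJ)/def2-SVP in the gas phase that comes to -27.4 kcal/mol. And the last of the four is a reaction energy in electronic energy between the separate, relaxed molecules of the two sides at ωB97X-D/def2-TZVP//B3LYP-D3(BJ)/def2-SVP in the gas phase that comes to -34.1 kcal/mol.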